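Which bonds change, and between which labelled atoms, in `Clc1ccc([C:4]#[N+:7][S-:9])cc1.CS[CH:2]=[CH2:6]>>CS[C@@H:2]1[C:4](c2ccc(Cl)cc2)=[N:7][S:9][CH2:6]1`? The nitrile sulfide `[S-:9][N+:7]#[C:4]c1ccc(Cl)cc1` carries a para-chlorophenyl group on C4, and the alkene `[CH2:6]=[CH:2]SC` carries a methylthio group on C2, while C6 is an unsubstituted methylene end.

The step drawn here, read from left to right, is a 1,3-dipolar cycloaddition of a nitrile sulfide to an alkene.

In the nitrile sulfide as drawn, the chain runs from C4 through N7 to the terminal S9, with a triple bond C4-N7, a formal positive charge on N7 and a formal negative charge on S9. In the alkene, C2 and C6 share a double bond. Two bonds form. C4-C2 joins the carbon bearing the aryl group to the carbon bearing the methylthio group, and S9-C6 joins the terminal sulfur to the methylene end. C2-C6 drops to a single bond, and C4-N7 is drawn as a double bond in the product. The product `CS[C@H:2]1[CH2:6][S:9][N:7]=[C:4]1c1ccc(Cl)cc1` is a five-membered ring of C2, C4, N7, S9 and C6, and it carries no formal charge. C2 is drawn there as a stereocentre with one hydrogen.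

Nothing was optimised in a solvent model: the gas-phase geometries are kept, and the energy in such a model is computed on them as they are; each barrier stands above the separated molecules; barriers are told in electronic energy, at B3LYP-D3(BJ)/def2-SVP. This step has a barrier of 5.7 kcal/mol in the gas phase and one of 9.5 kcal/mol in a conductor-like polarizable continuum model of acetonitrile: the change of medium shifts the barrier by +3.8 kcal/mol. Taking the 570 counted steps of the class together, the median of the shifts is +2.6 kcal/mol, and +1.7 kcal/mol to +4.4 kcal/mol is the span of eight in ten; this step, itself counted, lies within that span. When a further step of the class is taken up, to get the barrier in the conductor-like model of acetonitrile, add 2.6 kcal/mol to the one in the gas phase; the margin on that is 1.8 kcal/mol (so far does the span reach from its median); what the margin covers is the shift's spread among the counted steps, not a model's error; at 1.8 kcal/mol the margin is over half of the median's 2.6 kcal/mol: the rule says which way the barrier shifts rather than how far. On the present step 5.7 kcal/mol plus 2.6 kcal/mol comes out at 8.3 kcal/mol, and the calculation in the conductor-like model of acetonitrile has 9.5 kcal/mol; the gap, 1.2 kcal/mol, lies inside the margin; without the 2.6 kcal/mol of the rule the gap is 3.8 kcal/mol.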